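`CC[C@]1(C(=O)OC)C[C@H:9]2[CH:8]=[CH:2][C@@H:5]1[C:3](=O)[O:7]2`

A: Both reactions keep the same bridged lactone, the same ester group and the same ring double bond C2-C8. The lactone bridge, C3 and O7, spans C5 and C9. For the ethyl member the step is drawn as `CC[C@]1(C(=O)OC)C[C@H:9]2[CH:8]=[CH:2][C@@H:5]1[C:3](=O)[O:7]2>>O=[C:3]=[O:7].CC[C@]1(C(=O)OC)C[CH:9]=[CH:8][CH:2]=[CH:5]1`.

B: What happens to those atoms?

A: C5-C3 breaks and C9-O7 breaks in the same step. O7-C3 rises to a double bond, and carbon dioxide leaves. In the ring that stays behind, C5-C2 and C8-C9 rise to double bonds, while C2-C8 drops to a single bond.

B: And what has been changed?

A: One group. The ring carbon that holds the ester carries ethyl in one member and acetamido, through its nitrogen, in the other: `COC(=O)[C@@]1(NC(C)=O)C[C@H:9]2[CH:8]=[CH:2][C@@H:5]1[C:3](=O)[O:7]2`. That ring carbon keeps all its bonds in this step. It is joined directly to C5, and a methylene links it to C9. The changed group stands next to a reacting atom, on the side of C5.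

B: Then two questions are open. What does the swap do to the barrier? And do the two breaking bonds look any different from one member to the other at the saddle point?

A: The barrier comes first, and energies need their ground: unless something else is named, an energy here is an electronic energy at ωB97M-V/def2-TZVP on geometries from B3LYP-D3(BJ)/def2-SVP in the gas phase, and a barrier is counted from the reactant at its lowest located minimum. In the calculation, from the ethyl member to the acetamido member the barrier in electronic energy above the reactant at its lowest located minimum at ωB97M-V/def2-TZVP//B3LYP-D3(BJ)/def2-SVP in the gas phase goes down by 2.5 kcal/mol, from 38.1 kcal/mol to 35.6 kcal/mol. For the bonds, the bond orders are of Wiberg's kind, in the IAO basis, at B3LYP-D3(BJ)/def2-SVP.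

B: Start with C5-C3, the breaking bond on the side of the group: how long is it at the transition state, and what share of its change in bond order has it made? Then the same for C9-O7, the breaking bond reached through the methylene.

A: Side by side, the two members are about the same in the C5-C3 distance, the C9-O7 distance, the share of its change in bond order that C5-C3 has made and the share of its change in bond order that C9-O7 has made, all at the transition state.

B: Within each member, which of the two bonds has come further?

A: At the transition state of the ethyl member, C5-C3 is less advanced than C9-O7. In the other, at the transition state of the acetamido member, C9-O7 is further along than C5-C3.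

B: Where on the path does the saddle point stand?

A: The transition state is central in both members.

B: And where does the step end, with carbon dioxide and the ring diene apart?

A: At that end, the reaction energy in electronic energy between the separate, relaxed molecules of the two sides at ωB97M-V/def2-TZVP//B3LYP-D3(BJ)/def2-SVP in the gas phase for the ethyl member, -0.2 kcal/mol, and that for the acetamido member, -1.1 kcal/mol, are about the same.

B: Does the difference in barrier hang on the method?

A: On the computed energies, the barrier in electronic energy above the reactant at its lowest located minimum at B3LYP-D3(BJ)/def2-SVP in the gas phase for the acetamido member, 28.5 kcal/mol, is lower than that for the ethyl member, 31.2 kcal/mol.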